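`O=CC[C@:4]1(F)[N:8]=[N:7]1`

Two bonds have to break here, C4-N8 and C4-N7, and you can find both in the drawn reaction: `O=CC[C@:4]1(F)[N:8]=[N:7]1>>O=CC[C:4]F.[N:8]#[N:7]`. As drawn, from left to right, this step is a loss of dinitrogen from a diazirine to a carbene. What is the molecule on the left? It is a three-membered ring of C4, N7 and N8, with a double bond between the two nitrogen atoms. C4 is the ring's only carbon, and it carries a fluorine atom and a two-carbon chain: a methylene group that bears an aldehyde group. What stands on the right? You now have two molecules. One is the carbene, an open chain that ends in C4; C4 has two bonds here, where it had four in the ring. The other is dinitrogen, made of N7 and N8 alone, and N8-N7 is drawn there as a triple bond. Which bonds are new? Look for a pair of atoms that are apart in the ring and joined on the right: you find none, and no bond forms in this step. A reaction energy here is the product side's energy less the reactant side's, taken between the separate, relaxed molecules of the two sides; a single level serves throughout, B3LYP-D3(BJ)/def2-SVP in the gas phase, for geometries and harmonic frequencies too; in this class one molecule becomes two. A correction of -4.2 kcal/mol leads from this step's reaction energy of 13.8 kcal/mol in electronic energy to 9.6 kcal/mol with zero-point energy. Splitting one molecule into two turns some vibrations into free motion; each vibration holds zero-point energy even at absolute zero, and the product side carries less of that energy. Over 8,144 computed steps of every class in which one molecule becomes two (up to 24 non-hydrogen atoms), the middle one of the corrections is -3.8 kcal/mol; four in five stay between -5.0 kcal/mol and -2.4 kcal/mol; for a step whose class is not counted, that gives: electronic reaction energy less 3.8 kcal/mol, margin 1.4 kcal/mol. For the 107 steps counted in this class alone the correction has a median of -4.1 kcal/mol and spans -4.4 kcal/mol to -3.2 kcal/mol in four cases of five; this step's own correction lies inside that range. To estimate the reaction energy with zero-point energy of a further step of this class, take 4.1 kcal/mol off its electronic reaction energy and allow 0.9 kcal/mol, that range's farthest reach from its median; it is the correction's spread that the margin measures: how accurate the reaction energy is at this level is another matter. Here the rule by the count of molecules yields 10.0 kcal/mol and the calculation 9.6 kcal/mol: a gap of 0.4 kcal/mol, inside that rule's margin of 1.4 kcal/mol. With the class's median instead, 13.8 kcal/mol less 4.1 kcal/mol makes 9.7 kcal/mol, 0.1 kcal/mol away from the computed 9.6 kcal/mol, inside the class's margin of 0.9 kcal/mol; the nearer estimate is the class's. With the geometries unchanged, a better level, ωB97M-V/def2-TZVP, gives this step an electronic reaction energy of +7.6 kcal/mol.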